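The groups on and next to the reacting atoms are the place to start in this drawing: `O=c1o[cH:7][cH:8][cH:2][c:3]1C(F)(F)F.c1coc([C:6]#[CH:9])c1>>O=C1O[C@@H:7]2[CH:8]=[CH:2][C@@:3]1(C(F)(F)F)[CH:9]=[C:6]2c1ccco1`. On the left stands a six-membered ring of five carbons and one oxygen, with a carbonyl group in the ring. C3 carries the trifluoromethyl group and is bonded directly to the carbonyl carbon. C7, at the other end of the carbon run C7, C8, C2, C3, carries a hydrogen and is bonded to the ring oxygen. C8 and C2 each carry one hydrogen. The partner is a furan with an ethynyl group on the ring carbon next to the furan oxygen. C6 is the alkyne carbon bonded to the furan ring, and C9 is the alkyne carbon at the end of the chain, with a hydrogen on it. The step drawn here, read from left to right, is a Diels-Alder reaction of a 2-pyrone with an alkyne.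

Two bonds form. C3-C9 is a new bond, and it joins the carbon with the trifluoromethyl group to the hydrogen-bearing alkyne carbon. C7-C6 is the other new bond, and it joins the carbon beside the ring oxygen to the alkyne carbon with the furan on it. Written with alternating single and double bonds, the pyrone ring has double bonds at C8-C7 and C3-C2 and a single bond at C2-C8. In the product, C8-C7 drops to a single bond, C3-C2 drops to a single bond, and C2-C8 rises to a double bond. The triple bond C9-C6 drops to a double bond. C7 now carries its hydrogen, the ring oxygen, C8 and C6. C3 now carries the trifluoromethyl group, the carbonyl carbon, C2 and C9. The product holds a new six-membered ring of C3, C2, C8, C7, C6 and C9, and the oxygen and carbonyl carbon of the old ring form a bridge across it from C7 to C3. The furan ring stays on C6 and the trifluoromethyl group stays on C3.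

Counted from the complex of the two partners, the energies are electronic, at B3LYP-D3(BJ)/def2-SVP in the gas phase; how far a bond has come is measured by the share made of its change in Wiberg bond order from end to end of the path. The step has a barrier of 24.7 kcal/mol and a reaction energy of -31.4 kcal/mol. At the saddle point C3-C9 measures 2.23 Å (bond order 0.33) and C7-C6 measures 2.22 Å (bond order 0.33). At the saddle point the two forming bonds have come 34% of their way on the mean; its class, 157 steps computed alike, has a median of 33%, with eight of ten from 31% to 35%: this step lies at the upper edge of that span, within a point of its end. Cut in two at their median reaction energy, -31.9 kcal/mol, these steps part so: the more downhill half has its saddle points at a median of 32%, the other half at 34%: in this class the bonds have come less far at the saddle points of the more downhill steps; this step is of the less downhill half. Three classes, computed alike and ordered by their median reaction energies, each with that median and, behind it, the median of how far the bonds have come at its saddle points: a gas-phase insertion of a singlet carbene into the O-H bond of a single alcohol molecule, 84 steps: -62.1 kcal/mol, 50%; this step's class, 157 steps: -31.9 kcal/mol, 33%; a Nazarov cyclisation, 134 steps: -5.8 kcal/mol, 40%. Within 2 points of the median of this step's class: there lie eight of ten or more of its steps, and so much a next step of the class has to allow for; less far the more downhill that next step is.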